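The bonds to be made and broken are read from this drawing: `C[C:5](C)=[S+:8][O-:9].CC[C:1](C(=O)OC)=[CH2:3]>>CC[C@@:1]1(C(=O)OC)[C:5](C)(C)[S:8][O:9][CH2:3]1`.

As drawn, from left to right, this step is a 1,3-dipolar cycloaddition of a sulfine (a thiocarbonyl oxide) to an alkene.

Which bonds are new on the right? Two bonds form, C5-C1 and O9-C3. The drawing pairs the substituted alkene carbon C1 with the carbon end of the dipole, C5, and the methylene end of the alkene, C3, with the oxygen end of the dipole, O9.

Which bonds give way? C5-S8 drops to a single bond, and C1-C3 drops to a single bond. The drawing shows no connection between two atoms lost outright.

What does each molecule on the left bring to these atoms? The sulfine `C[C:5](C)=[S+:8][O-:9]` has two methyl groups on C5, a formal positive charge on S8 and a formal negative charge on O9. The alkene `[CH2:3]=[C:1](CC)C(=O)OC` has an ethyl group and a methyl ester group on C1, and C3 is its methylene end.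

What stands on the right? A single molecule, `CC[C@:1]1(C(=O)OC)[CH2:3][O:9][S:8][C:5]1(C)C`, built on a ring of five atoms: C1, C5, S8, O9 and C3. It has no formal charges. C1 is now a stereocentre, drawn in one configuration, with the ethyl group and the ester group as its two substituents outside the ring.

Each reaction energy is the difference between the separate, relaxed molecules of the two sides: what the product side has, less what the reactant side has; in this class two molecules become one; everything here is at B3LYP-D3(BJ)/def2-SVP in the gas phase, the geometries and harmonic frequencies too.

A correction of +4.6 kcal/mol leads from this step's reaction energy of -33.8 kcal/mol in electronic energy to -29.2 kcal/mol with zero-point energy.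

Zero-point energy is what vibrations hold even at absolute zero; one molecule made from two has more vibrations than the two had together.

For the 22,029 computed steps of whatever class in which two molecules become one, the largest with 28 non-hydrogen atoms, the correction has a median of +4.5 kcal/mol, and four in five lie between +3.4 kcal/mol and +5.6 kcal/mol; for a step whose class is not counted, that gives: electronic reaction energy plus 4.5 kcal/mol, margin 1.1 kcal/mol. That count is mostly of cycloadditions, though, and a whole class of any kind can lie outside its margin.

The 512 steps counted for this class have their median correction at +4.7 kcal/mol, and four in five of the corrections lie between +4.3 kcal/mol and +5.1 kcal/mol; this step lies inside that range.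

To estimate the reaction energy with zero-point energy of a further step of this class, add 4.7 kcal/mol to its electronic reaction energy and allow 0.4 kcal/mol, as far as that range reaches from the median; what the margin covers is the correction's spread, not the error of a reaction energy.

This step by the coarser rule: -29.3 kcal/mol, against -29.2 kcal/mol from the calculation, a gap of 0.1 kcal/mol, inside that rule's margin of 1.1 kcal/mol.

The class's rule on this step: -33.8 kcal/mol plus 4.7 kcal/mol gives -29.1 kcal/mol, 0.1 kcal/mol from the computed -29.2 kcal/mol, inside the class's margin of 0.4 kcal/mol; here the two rules come equally near. A basis as small as def2-SVP describes oxidised sulfur poorly. With the geometries unchanged, a better level, ωB97M-V/def2-TZVP, gives this step an electronic reaction energy of -27.2 kcal/mol.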